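A: Read the chain as drawn in `CC(C)(C)OC(=O)[C:8]#[C:1][CH2:3][O:6][CH:4]=[CH2:9]`. C8 belongs to the alkyne and carries the tert-butyl ester group. Its alkyne partner C1 is bonded to the methylene carbon C3. C3 hangs on the ether oxygen O6, and O6 bears a vinyl group made of C4 and the terminal methylene C9.

B: So six atoms run in a row from C8 through C1, C3, O6 and C4 to C9. What does the product `CC(C)(C)OC(=O)[C:8]([CH2:9][CH:4]=[O:6])=[C:1]=[CH2:3]` ask of them?

A: C9-C8 forms and O6-C3 breaks. C4-O6 rises to a double bond, which gives an aldehyde. C3-C1 rises to a double bond. C9-C4 drops to a single bond. C1-C8, drawn triple, becomes the second double bond of an allene. The ester group stays on C8.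

B: And the shape at the saddle point?

A: There the reacting atoms form a ring of six atoms. The saddle point and the minima on both sides were optimised at B3LYP-D3(BJ)/def2-SVP, in the gas phase. The two further levels are single points on those geometries.

B: Then two things are open. How high is the barrier at the geometry's own level? What does each further level give for this saddle point?

A: The convention comes before any energy: barriers are counted from the reactant at its lowest located minimum; unless something else is named they are given in electronic energy, in the gas phase, at B3LYP-D3(BJ)/def2-SVP.

B: Good. Now the barriers, one basis set after another.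

A: For this rearrangement, on the geometries optimised at B3LYP-D3(BJ)/def2-SVP, the saddle point's and those of the minima on both sides, the barrier in electronic energy above the reactant at its lowest located minimum in the gas phase comes to 26.9 kcal/mol at B3LYP-D3(BJ)/def2-SVP, 24.5 kcal/mol at B3LYP-D3(BJ)/6-31G(d) and 27.2 kcal/mol at B3LYP-D3(BJ)/def2-TZVP.

B: What about the reaction energies?

A: At the geometry's own level the computed result is a reaction energy in electronic energy between the separate, relaxed molecules of the two sides at B3LYP-D3(BJ)/def2-SVP in the gas phase that comes to -27.7 kcal/mol. The second level yields a reaction energy in electronic energy between the separate, relaxed molecules of the two sides at B3LYP-D3(BJ)/6-31G(d)//B3LYP-D3(BJ)/def2-SVP in the gas phase that comes to -28.6 kcal/mol. The third level has a reaction energy in electronic energy between the separate, relaxed molecules of the two sides at B3LYP-D3(BJ)/def2-TZVP//B3LYP-D3(BJ)/def2-SVP in the gas phase that comes to -26.7 kcal/mol.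

B: Now set each barrier against that of the geometry's own level, in the same order. Which way is each shift, and by how much?

A: As for the second level, going from B3LYP-D3(BJ)/def2-SVP to B3LYP-D3(BJ)/6-31G(d)//B3LYP-D3(BJ)/def2-SVP, in electronic energy in the gas phase, lowers the barrier, counted from the reactant at its lowest located minimum, by 2.3 kcal/mol.

B: And the third?

A: There, going from B3LYP-D3(BJ)/def2-SVP to B3LYP-D3(BJ)/def2-TZVP//B3LYP-D3(BJ)/def2-SVP, in electronic energy in the gas phase, moves the barrier, counted from the reactant at its lowest located minimum, by 0.3 kcal/mol, which counts as about the same.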